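`Clc1ccc(/[CH:3]=[CH:7]/[CH2:2][O:5][CH:8]=[CH2:6])cc1`

One bond has to be made and one broken in this step: the new carbon-carbon bond C6-C3 forms between the two ends of the reacting chain, and the ether bond O5-C2 breaks at the centre of that chain. The whole change, with its labels, is `Clc1ccc(/[CH:3]=[CH:7]/[CH2:2][O:5][CH:8]=[CH2:6])cc1>>Clc1ccc([C@@H:3]([CH2:6][CH:8]=[O:5])[CH:7]=[CH2:2])cc1`. The reactant, `[CH2:6]=[CH:8][O:5][CH2:2]/[CH:7]=[CH:3]/c1ccc(Cl)cc1`, is an open-chain ether. On one side, O5 carries a vinyl group, in which C8 is bonded to O5 and doubly bonded to the methylene end C6. On the other side, O5 carries the methylene carbon C2. C2 is bonded to C7, and C7 is doubly bonded to C3. C3 bears a benzene ring with chlorine para to the chain, and this alkene is drawn trans, with the ring and C2 on opposite sides. The chlorophenyl ring is the one substituent on the reacting atoms; C6, C8, C2 and C7 carry hydrogens alone. The atoms C6, C8, O5, C2, C7 and C3 run in an unbranched row in the reactant, and at the transition state they form a ring of six atoms, in a boat shape.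

The other bonds of the row change their order in the same step. C8-O5 rises to a double bond, and C2-C7 rises to a double bond. C6-C8 drops to a single bond, and C7-C3 drops to a single bond.

The product, `[CH2:2]=[CH:7][C@H:3]([CH2:6][CH:8]=[O:5])c1ccc(Cl)cc1`, is an aldehyde that also carries a terminal alkene. O5 is now attached to C8 alone, as the carbonyl oxygen, and C8 keeps its hydrogen as the aldehyde carbon. C6 is now a methylene group linking C8 to C3. C7 and C2 make up a vinyl group on C3, with C2 as its methylene end. The chlorophenyl ring stays on C3, with chlorine still para. C3 now holds four different groups, namely hydrogen, the ring, C6 and C7, and is drawn as a stereocentre of one configuration.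

For this reaction's class there is a card, counted over 54 reactions that we computed ourselves; as drawn, each is a Claisen-type [3,3]-sigmatropic rearrangement of an allyl vinyl or allyl aryl ether, sulfide or amine, and each has a path that joins its two ends; all of them are computed here along the path that passes through a boat-shaped saddle point, start from a 6-substituted allyl vinyl ether, and vary in the (E) group on the end carbon of the allyl part. A barrier counts from the minimum at the reactant end of the path; all energies are electronic, at ωB97M-V/def2-TZVP//B3LYP-D3(BJ)/def2-SVP in the gas phase. The card's barriers have a median of 37.1 kcal/mol; eight of ten lie between 35.6 kcal/mol and 38.0 kcal/mol. The card's test on itself: each member is left out in turn and given the median of the others; the mean absolute error is 0.7 kcal/mol, and 93% of the estimates lie within two kcal/mol. For this reaction the estimate, the median of the other members, is 37.1 kcal/mol. Calculated, the barrier is 37.1 kcal/mol. This barrier lies inside the span in which eight of ten of the card's barriers lie. The estimate came out exactly right, to the tenth; the card's mean error is 0.7 kcal/mol. At the saddle point, C6-C3: between 2.40 Å and 2.48 Å in eight of ten of the card's reactions, 2.45 Å by the card's estimate, 2.47 Å in the calculation; O5-C2: between 1.98 Å and 2.08 Å in eight of ten of the card's reactions, 2.03 Å by the card's estimate, 2.06 Å in the calculation. The saddle point is central, judged by how far the bond changes have come.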